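`Clc1cccc([C@@H:7]2[CH:10]=[CH:8][CH2:1][CH:9]=[CH:4]2)c1`

I start with the atoms that carry the reacting hydrogens. The central ring has six atoms. C7 bears H7 and the chlorophenyl group. C1 sits across the ring from C7 and bears H1 and a second hydrogen. C7 is bonded to C10 and C4, and C1 is bonded to C8 and C9. The double bonds as drawn are C10-C8 and C9-C4. Each of C7 and C1 has a double bond on both sides. The chlorine sits on the other ring.

Here is the step as drawn: `Clc1cccc([C@@H:7]2[CH:10]=[CH:8][CH2:1][CH:9]=[CH:4]2)c1>>Clc1cccc(-[c:7]2[cH:10][cH:8][cH:1][cH:9][cH:4]2)c1.[H][H]`.

The step drawn here, read from left to right, is a loss of dihydrogen from a cyclohexa-1,4-diene to an arene.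

I list what must change. The C7-H7 bond breaks. The C1-H1 bond breaks. H7-H1 is the new bond.

Now I turn to what a forecaster expected from these structures. The forecaster pictured one transition state with six electrons moving around a cycle. It reasoned that both carbon-hydrogen bonds would stretch at once as the two hydrogens came together. That demand was thought to set the height of the barrier. The forecaster expected the chlorophenyl group to weaken the C7-H7 bond and ease the climb a little. It judged the remote chlorine to matter very little. The forecaster assumed that the parent ring would lose dihydrogen close to thermoneutrally. It expected the new conjugation between the two rings to push the energy a little downhill.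

Now I need a number. What follows is electronic energy at ωB97M-V/def2-TZVP on geometries from B3LYP-D3(BJ)/def2-SVP in the gas phase wherever nothing else is named, with each barrier counted from the reactant at its lowest located minimum.

I take the bare climb first. The calculation arrives at a barrier in electronic energy above the reactant at its lowest located minimum at ωB97M-V/def2-TZVP//B3LYP-D3(BJ)/def2-SVP in the gas phase that comes to 48.8 kcal/mol. On that height, the blind forecast of 46.0 kcal/mol for the barrier in electronic energy above the reactant at its lowest located minimum at ωB97M-V/def2-TZVP//B3LYP-D3(BJ)/def2-SVP in the gas phase lies 2.8 kcal/mol under the calculated value.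

I keep the same saddle point and change the kind of energy, one step at a time. Next comes a barrier in electronic energy with zero-point energy above the reactant at its lowest located minimum at ωB97M-V/def2-TZVP//B3LYP-D3(BJ)/def2-SVP in the gas phase that comes to 43.7 kcal/mol. Then I write down a barrier in enthalpy above the reactant at its lowest located minimum at ωB97M-V/def2-TZVP//B3LYP-D3(BJ)/def2-SVP in the gas phase that comes to 43.2 kcal/mol. The step after that brings a barrier in free energy (harmonic, 1 atm) above the reactant at its lowest located minimum at ωB97M-V/def2-TZVP//B3LYP-D3(BJ)/def2-SVP in the gas phase that comes to 44.8 kcal/mol. Reworking the soft vibrations brings a barrier in free energy (low modes after Grimme, 1 atm) above the reactant at its lowest located minimum at ωB97M-V/def2-TZVP//B3LYP-D3(BJ)/def2-SVP in the gas phase that comes to 44.3 kcal/mol.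

One term remains. A standard state is the reference concentration at which every dissolved species is counted when a free energy is quoted. Moving to that reference, I arrive at a barrier in free energy (harmonic, 1 M) above the reactant at its lowest located minimum at ωB97M-V/def2-TZVP//B3LYP-D3(BJ)/def2-SVP in the gas phase that comes to 44.8 kcal/mol. With the soft vibrations reworked again, I land on a barrier in free energy (low modes after Grimme, 1 M) above the reactant at its lowest located minimum at ωB97M-V/def2-TZVP//B3LYP-D3(BJ)/def2-SVP in the gas phase that comes to 44.3 kcal/mol.

I commit to those and ask where the step leads. The calculation ends at a reaction energy in electronic energy between the minima at the two ends of the path at ωB97M-V/def2-TZVP//B3LYP-D3(BJ)/def2-SVP in the gas phase that comes to -2.9 kcal/mol. The geometry method on its own gives a reaction energy in electronic energy between the minima at the two ends of the path at B3LYP-D3(BJ)/def2-SVP in the gas phase that comes to -6.3 kcal/mol. Last comes a reaction energy in electronic energy between the separate, relaxed molecules of the two sides at ωB97M-V/def2-TZVP//B3LYP-D3(BJ)/def2-SVP in the gas phase that comes to -1.6 kcal/mol. The blind forecast of -3.0 kcal/mol for the reaction energy in electronic energy between the separate, relaxed molecules of the two sides at ωB97M-V/def2-TZVP//B3LYP-D3(BJ)/def2-SVP in the gas phase lies 1.4 kcal/mol under the calculated value and counts as a hit.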